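What could the forecaster see? It saw the reaction as drawn, `C[CH:7](C)C.N/[CH:6]=[N:2]\O>>C[C:7](C)(C)[CH:6](N)[NH:2]O`, along with the list of bonds that change. It saw no computed length, charge or energy. The drawing can be read by anyone: C7-C6 and H7-N2 form, C7-H7 breaks, and C6-N2 drops to a single bond. Partner A is `C[CH:7](C)C`, which bears C7 and H7, and partner B is `N/[CH:6]=[N:2]\O`, which bears N2 and C6. In partner A, C7 bears three methyl groups and H7. In partner B, C6 bears an amino group, and N2 bears a hydroxyl group.

The forecaster reasoned that neither partner was activated beforehand. It thought a strong, nonpolar carbon-hydrogen bond and a forbidden four-centre arrangement would both push the barrier up. It expected a somewhat basic N2 and a somewhat electrophilic C6 to give back a part of that cost. The forecaster judged the polarity to be weak. The forecaster inferred its figure for the barrier from these points. It thought the step would release some energy overall, so the transition state should sit midway. The forecaster judged the transition state central. It expected the light hydrogen to be the easier mover, so C7-H7 should be strongly stretched. The forecaster reasoned that the heavy atoms would have only begun to approach, so C7-C6 should remain long.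

None of this can be taken on trust, so each point needs its own number. What has to be known at the outset is the shape of the path. The path runs in one stage. The reacting atoms form a ring of four atoms at the transition state, and that structure has a single imaginary frequency of 2322i cm-1. What moves in that mode? Of the stretching of the three forming and breaking bonds in the imaginary mode, C7-H7 makes up 58%. Of the stretching of the three forming and breaking bonds in the imaginary mode, H7-N2 makes up 42%. Of the stretching of the three forming and breaking bonds in the imaginary mode, C7-C6 makes up 0%.

What length does the breaking bond reach? The calculation starts from C7-H7 measuring 1.10 Å at the reactant end of the path and arrives at C7-H7 measuring 1.63 Å at the transition state. The forecast of 1.40 Å for C7-H7 was 0.23 Å too short.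

And the new carbon-carbon contact? The product has C7-C6 measuring 1.58 Å at the product end of the path, and the optimised saddle structure has C7-C6 measuring 2.42 Å at the transition state. The forecast of 2.25 Å for C7-C6 was 0.17 Å too short.

Next comes the question of energy: how much does this geometry cost? What follows is electronic energy at ωB97M-V/def2-TZVP on geometries from B3LYP-D3(BJ)/def2-SVP in the gas phase wherever nothing else is named, with each barrier counted from the separated molecules. Partner by partner, the 51.6 kcal/mol of electronic energy to distort partner A, the 9.4 kcal/mol of electronic energy to distort partner B and the electronic interaction energy of 20.9 kcal/mol between them add up to the barrier of 81.9 kcal/mol in electronic energy above the separated molecules at B3LYP-D3(BJ)/def2-SVP in the gas phase. And the height that the forecast aimed at? The calculation gives a barrier of 87.7 kcal/mol in electronic energy above the separated molecules at ωB97M-V/def2-TZVP//B3LYP-D3(BJ)/def2-SVP in the gas phase. The blind forecast of 62.0 kcal/mol for the barrier in electronic energy above the separated molecules at ωB97M-V/def2-TZVP//B3LYP-D3(BJ)/def2-SVP in the gas phase was 25.7 kcal/mol too low.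

One matter remains open: how far has each bond travelled? Charges are IAO charges and bond orders are Wiberg bond orders in the IAO basis, at B3LYP-D3(BJ)/def2-SVP. The computed structure carries a C7-C6 bond order of 0.20 at the transition state, an H7-N2 bond order of 0.47 and a C7-H7 bond order of 0.24. Beside these stands a C6-N2 bond order of 1.18. As for progress, C7-C6 stands at 22% of its change in bond order. In the same way, H7-N2 stands at 52% of its change in bond order, and C7-H7 stands at 74% of its change in bond order. The three forming and breaking bonds have made 49% of their change in bond order on average. The blind forecast that the transition state would be central holds: the transition state is central.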